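Read the groups at the reacting atoms off the drawing: `C/[N:8]=[N+:6](\C)[N-:9]C(=O)C(F)(F)F.COC(=O)O[CH:7]=[CH2:2]>>COC(=O)O[C@@H:7]1[N:8](C)[N:6](C)[N:9](C(=O)C(F)(F)F)[CH2:2]1`. The step drawn here, read from left to right, is a 1,3-dipolar cycloaddition of an azimine to an alkene.

The azimine `C/[N:8]=[N+:6](\C)[N-:9]C(=O)C(F)(F)F` is an open chain of three nitrogens, N8, N6 and N9. The end atom N8 carries a methyl group and is double-bonded to the middle atom N6. N6 carries another methyl group and a formal positive charge. The other end atom, N9, is joined to N6 by a single bond, carries the formal negative charge, and bears a trifluoroacetyl group, whose carbonyl carbon is bonded to N9.

The alkene `COC(=O)O[CH:7]=[CH2:2]` has C7 and C2 as its two reacting carbons. C7 carries one hydrogen and the methoxycarbonyloxy group, joined through an oxygen atom. C2 is a methylene end with two hydrogens.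

Two bonds form between the two molecules. N8-C7 joins the methyl-bearing end of the nitrogen chain to the oxygen-bearing carbon of the alkene, and N9-C2 joins the acylated end of the chain to the methylene end. N8-N6 drops to a single bond, and C7-C2 drops to a single bond. The drawn product `COC(=O)O[C@@H:7]1[N:8](C)[N:6](C)[N:9](C(=O)C(F)(F)F)[CH2:2]1` has lost the formal charges on N6 and N9. New in it is a five-membered ring of C7, N8, N6, N9 and C2, joined by single bonds, in which C7 is a stereocentre bearing its hydrogen and the methoxycarbonyloxy group, and each of the three nitrogens bears its one group.

One level throughout, B3LYP-D3(BJ)/def2-SVP, geometries and harmonic frequencies included; 298.15 K, ideal gases at 1 atm each; in this class two molecules meet at the saddle point; each barrier is taken from the separated molecules. This step's numbers are for its endo transition state. Three terms lead from the electronic barrier to the free energy of activation: zero-point energy, thermal enthalpy, and minus the temperature times the entropy, each as a change. In free energy the barrier of this step reads 22.6 kcal/mol, in electronic energy 5.9 kcal/mol: they differ by the correction, +16.7 kcal/mol. Taken alone the entropy term amounts to +15.7 kcal/mol; joining two freely moving molecules into one unit at the saddle point trades translation and rotation for vibration. Among 198 steps of this class the correction runs from +14.1 kcal/mol to +16.4 kcal/mol in four cases of five, with +15.4 kcal/mol as its median; the step told here lies over that range. With 15.4 kcal/mol added, the electronic barrier met the barrier in free energy within 1.3 kcal/mol in at least four of five counted steps; the same serves for a further step of the class. This step's own sum, 21.3 kcal/mol, misses the computed 22.6 kcal/mol by 1.3 kcal/mol: inside the margin; the margin is the longer of that range's two sides from the median, so a step beyond the end nearer the median can still lie inside it.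

How often such an estimate holds was counted on some computed cases of the class; for further cases it may hold less often.

On the same geometries the more reliable ωB97M-V/def2-TZVP gives this step an electronic barrier of 16.9 kcal/mol.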